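The bonds at stake carry their atom labels in `C[SiH:7](C)[O:8]/[CH:1]=[CH:6]\[CH:9]=[N:2]\CC#N>>C[SiH:7](C)[N:2](CC#N)/[CH:9]=[CH:6]\[CH:1]=[O:8]`. N2-Si7 forms. O8-Si7 breaks. The step drawn here, read from left to right, is a 1,5-shift of a silyl group from oxygen to nitrogen.

I start by reading the left side. Si7 carries two methyl groups and a hydrogen, and it sits on O8. O8 is joined to C1, C1 is double-bonded to C6, C6 is joined to C9, and C9 is double-bonded to N2, which also carries the cyanomethyl group. On the right side Si7 sits on N2, and the bonding along the chain has swapped round. C9-C6 rises to a double bond, and C1-O8 rises to a double bond. N2-C9 drops to a single bond, and C6-C1 drops to a single bond. C1 ends up as an aldehyde carbon, and N2 ends up with three single bonds: to Si7, to C9 and to the cyanomethyl group. No atom joins or leaves.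

That leaves three practical questions. How much does it cost to carry Si7 across from O8 to N2? If the same structures go to another level, how far does that figure shift? And how do the two sides of the reaction compare?

The saddle point and the minima on both sides were optimised at B3LYP-D3(BJ)/def2-SVP in gas phase. Every other level here is a single point on those geometries. The level is B3LYP-D3(BJ)/def2-SVP in the gas phase and the energies are given in electronic energy, unless something else is named; a barrier is counted from the reactant at its lowest located minimum.

Take the shifts first, beginning with a change of basis set while the functional stays. Set against B3LYP-D3(BJ)/def2-SVP, B3LYP-D3(BJ)/6-31G(d)//B3LYP-D3(BJ)/def2-SVP moves the barrier, counted from the reactant at its lowest located minimum, by 0.2 kcal/mol, which counts as about the same, both in electronic energy in the gas phase. Next, the basis set stays and the functional changes. Set against B3LYP-D3(BJ)/def2-SVP, ωB97X-D/def2-SVP//B3LYP-D3(BJ)/def2-SVP moves the barrier, counted from the reactant at its lowest located minimum, by 0.4 kcal/mol, which counts as about the same, both in electronic energy in the gas phase.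

Now for the cost of the step itself. Getting Si7 across from O8 to N2 takes a barrier in electronic energy above the reactant at its lowest located minimum at B3LYP-D3(BJ)/def2-SVP in the gas phase that comes to 4.6 kcal/mol. The single point with the changed basis set gives a barrier in electronic energy above the reactant at its lowest located minimum at B3LYP-D3(BJ)/6-31G(d)//B3LYP-D3(BJ)/def2-SVP in the gas phase that comes to 4.8 kcal/mol. The single point with the changed functional gives a barrier in electronic energy above the reactant at its lowest located minimum at ωB97X-D/def2-SVP//B3LYP-D3(BJ)/def2-SVP in the gas phase that comes to 5.0 kcal/mol.

Now the balance between the two sides, taken in the same sequence. The calculation arrives at a reaction energy in electronic energy between the separate, relaxed molecules of the two sides at B3LYP-D3(BJ)/def2-SVP in the gas phase that comes to 0.1 kcal/mol. The single point with the changed basis set gives a reaction energy in electronic energy between the separate, relaxed molecules of the two sides at B3LYP-D3(BJ)/6-31G(d)//B3LYP-D3(BJ)/def2-SVP in the gas phase that comes to 0.6 kcal/mol. The single point with the changed functional gives a reaction energy in electronic energy between the separate, relaxed molecules of the two sides at ωB97X-D/def2-SVP//B3LYP-D3(BJ)/def2-SVP in the gas phase that comes to 0.2 kcal/mol.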